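The bonds you have to make and break are all in this step: `Clc1ccc([C@H:8]2[CH:11]=[CH:5][CH2:7][CH:10]=[CH:1]2)cc1>>Clc1ccc(-[c:8]2[cH:11][cH:5][cH:7][cH:10][cH:1]2)cc1.[H][H]`. H8-C8 breaks, C7-H7 breaks, and H8-H7 forms. That makes two bonds that break and one that forms.

What about the ring? Read it round from C8: C8, C11, C5, C7, C10, C1 and back to C8, six ring atoms. The reactant has its double bonds at C11-C5 and C10-C1, and C8 and C7 are the two saturated carbons. Each of them carries one of the hydrogens that must leave, and C8 also carries the chlorophenyl group. C8 and C7 stand opposite each other across the ring, so the two hydrogens start on atoms that share no bond. On the product side the ring is drawn as an arene, and dihydrogen stands apart as a molecule of its own. C8-C11, C8-C1, C5-C7 and C7-C10 gain double-bond character, while C11-C5 and C10-C1 lose double-bond character.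

The step drawn here, read from left to right, is a loss of dihydrogen from a cyclohexa-1,4-diene to an arene.

Where was the saddle point found? Its geometry and those of the minima on both sides were optimised at B3LYP-D3(BJ)/def2-SVP, and every other level you meet today is a single point on those geometries. Now you can put the open questions. How high is the barrier at that level? What does each of the other levels do to it? And what is the reaction energy at each of them?

One convention before the first number: what follows is electronic energy at B3LYP-D3(BJ)/def2-SVP in the gas phase wherever nothing else is named, with each barrier counted from the reactant at its lowest located minimum.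

Take the shifts first, one level at a time, each counted from the geometry's own level. Start with the two levels that share one basis set. For the first of these, set against B3LYP-D3(BJ)/def2-SVP, B3LYP/6-31G(d)//B3LYP-D3(BJ)/def2-SVP raises the barrier, counted from the reactant at its lowest located minimum, by 4.4 kcal/mol, both in electronic energy in the gas phase. For the second, set against B3LYP-D3(BJ)/def2-SVP, B3LYP-D3(BJ)/6-31G(d)//B3LYP-D3(BJ)/def2-SVP raises the barrier, counted from the reactant at its lowest located minimum, by 2.5 kcal/mol, both in electronic energy in the gas phase.

Now keep the basis set of the geometry and change the functional. In that case, set against B3LYP-D3(BJ)/def2-SVP, PBE0-D3(BJ)/def2-SVP//B3LYP-D3(BJ)/def2-SVP moves the barrier, counted from the reactant at its lowest located minimum, by 0.2 kcal/mol, which counts as about the same, both in electronic energy in the gas phase.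

Two levels remain, with one functional on two basis sets. With the basis set of the geometry, set against B3LYP-D3(BJ)/def2-SVP, ωB97X-D/def2-SVP//B3LYP-D3(BJ)/def2-SVP raises the barrier, counted from the reactant at its lowest located minimum, by 4.9 kcal/mol, both in electronic energy in the gas phase. With the other basis set, set against B3LYP-D3(BJ)/def2-SVP, ωB97X-D/def2-TZVP//B3LYP-D3(BJ)/def2-SVP raises the barrier, counted from the reactant at its lowest located minimum, by 5.0 kcal/mol, both in electronic energy in the gas phase.

Only now come the barriers themselves, in the same order of levels. How high is this step? On the geometries optimised at B3LYP-D3(BJ)/def2-SVP, the saddle point's and those of the minima on both sides, the barrier in electronic energy above the reactant at its lowest located minimum in the gas phase comes to 45.2 kcal/mol at B3LYP-D3(BJ)/def2-SVP, 49.6 kcal/mol at B3LYP/6-31G(d), 47.7 kcal/mol at B3LYP-D3(BJ)/6-31G(d), 44.9 kcal/mol at PBE0-D3(BJ)/def2-SVP, 50.1 kcal/mol at ωB97X-D/def2-SVP and 50.2 kcal/mol at ωB97X-D/def2-TZVP.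

Now turn to the two ends of the step. What separates the reactant from the arene and dihydrogen, each taken on its own? The step comes out with a -5.3 kcal/mol reaction energy in electronic energy between the separate, relaxed molecules of the two sides at B3LYP-D3(BJ)/def2-SVP in the gas phase. Next stands a -7.8 kcal/mol reaction energy in electronic energy between the separate, relaxed molecules of the two sides at B3LYP/6-31G(d)//B3LYP-D3(BJ)/def2-SVP in the gas phase. After it comes a -6.0 kcal/mol reaction energy in electronic energy between the separate, relaxed molecules of the two sides at B3LYP-D3(BJ)/6-31G(d)//B3LYP-D3(BJ)/def2-SVP in the gas phase. Then there is a -0.7 kcal/mol reaction energy in electronic energy between the separate, relaxed molecules of the two sides at PBE0-D3(BJ)/def2-SVP//B3LYP-D3(BJ)/def2-SVP in the gas phase. The next value is a 0.0 kcal/mol reaction energy in electronic energy between the separate, relaxed molecules of the two sides at ωB97X-D/def2-SVP//B3LYP-D3(BJ)/def2-SVP in the gas phase. The last value is a -1.6 kcal/mol reaction energy in electronic energy between the separate, relaxed molecules of the two sides at ωB97X-D/def2-TZVP//B3LYP-D3(BJ)/def2-SVP in the gas phase.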